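Which bonds change in this one-molecule step, how high is its barrier, and what margin belongs on a further step of its class? In `C[C:2](=[O:6])[CH2:5][C:8]#N>>C[C:2]([O:6][C:8]#N)=[CH2:5]`, the carbonyl carbon C2 of the ketone bears a methyl group and the oxygen O6, and its other neighbour, the methylene carbon C5, bears the cyano group through the cyano carbon C8. The bonds that change in this step: a carbon-oxygen bond forms, a carbon-carbon bond breaks, a carbon-carbon single bond becomes a double bond and a carbon-oxygen double bond becomes a single bond; the members of its class, steps that start from one molecule, drawn from two public data sets and recomputed here, share this pattern. In the steps of one class the same bonds change and the same ones share an atom; the members have at most 10 non-hydrogen atoms. The reactant `C[C:2](=[O:6])[CH2:5][C:8]#N` is an open chain of four carbons that ends in the nitrogen of the cyano group. O6 is bonded to C2 alone and carries no hydrogen, C5 bears two hydrogens, and C8 is triply bonded to its nitrogen. In the reactant, O6 and C8 are linked only through C2 and C5. O6-C8 forms and C5-C8 breaks. C2-C5 rises to a double bond, and C2-O6 drops to a single bond. The reacting atoms C2, C5, O6 and C8 form a ring of four atoms at the saddle point. The product `[CH2:5]=[C:2](C)[O:6][C:8]#N` carries the cyano group on O6, which now bridges C2 and C8, and C5 has become the methylene end of the new double bond. In this class one molecule passes through the saddle point; level, geometries and harmonic frequencies: B3LYP-D3(BJ)/def2-SVP; an ideal gas, 298.15 K, 1 atm; barriers count from the minimum at the reactant end of the path. A free energy of activation holds more than the electronic barrier: the changes in zero-point energy and thermal enthalpy, and the entropy change times minus the temperature. This step's barrier: 84.0 kcal/mol in electronic energy, 83.4 kcal/mol in free energy; the correction is -0.6 kcal/mol. 244 steps of the class are counted: their median correction is -1.8 kcal/mol, and four of five run from -3.2 kcal/mol to -0.4 kcal/mol; this step's correction lies inside that range. An estimate for a further step of the class: its electronic barrier with 1.8 kcal/mol taken off, give or take 1.4 kcal/mol; at least four counted steps in five bear that out. 84.0 kcal/mol less 1.8 kcal/mol leaves 82.2 kcal/mol; computed: 83.4 kcal/mol; the gap, 1.2 kcal/mol, lies inside the margin.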